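I begin with the drawing: `COC(=O)[N-:4]/[N+:3](C)=[N:2]/C.CC(=O)[C:9]#[CH:5]>>COC(=O)[N:4]1[N:3](C)[N:2](C)[C:9](C(C)=O)=[CH:5]1`. The negative nitrogen N4 carries the ester group. The central nitrogen N3 carries the positive charge and a methyl group. The end nitrogen N2 carries a second methyl group. On the alkyne, C9 bears the acetyl group and C5 bears a hydrogen. N2-C9 and N4-C5 are the new bonds. N2-N3 drops to a single bond. C9-C5 goes from triple to double. The product holds a five-membered ring. The step drawn here, read from left to right, is a 1,3-dipolar cycloaddition of an azimine to an alkyne.

How high is the climb? I start from what a forecaster made of these structures, blind. The forecaster reasoned, mistakenly, that the dipole kept its charge separation poorly delocalized, when in fact the negative charge on N4 is shared with N2 and the ester carbonyl. It thought that the filled orbital of the dipole lay high. The forecaster inferred that an electron-poor alkyne should therefore add readily. For the overall energy it expected two new carbon-nitrogen sigma bonds to outweigh the lost pi bond of the alkyne and the weak double bond of the dipole. It expected the two adjacent nitrogen-nitrogen single bonds of the ring to take back some of that gain. The forecaster concluded that the balance should stay strongly favourable.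

Now I need a convention. Unless something else is named, an energy here is an electronic energy at ωB97M-V/def2-TZVP on geometries from B3LYP-D3(BJ)/def2-SVP in the gas phase, and a barrier is counted from the separated molecules. I fix the reference height at a barrier in electronic energy above the separated molecules at ωB97M-V/def2-TZVP//B3LYP-D3(BJ)/def2-SVP in the gas phase that comes to 4.0 kcal/mol. The blind forecast of 12.0 kcal/mol for the barrier in electronic energy above the separated molecules at ωB97M-V/def2-TZVP//B3LYP-D3(BJ)/def2-SVP in the gas phase lies 8.0 kcal/mol over the calculated value.

Next, the kind of energy. Zero-point energy is the vibrational energy a molecule keeps even in its lowest state. With that term I write down a barrier in electronic energy with zero-point energy above the separated molecules at ωB97M-V/def2-TZVP//B3LYP-D3(BJ)/def2-SVP in the gas phase that comes to 5.3 kcal/mol. Enthalpy is my next stop, and I read a barrier in enthalpy above the separated molecules at ωB97M-V/def2-TZVP//B3LYP-D3(BJ)/def2-SVP in the gas phase that comes to 4.8 kcal/mol. Then free energy. I get a barrier in free energy (harmonic, 1 atm) above the separated molecules at ωB97M-V/def2-TZVP//B3LYP-D3(BJ)/def2-SVP in the gas phase that comes to 18.2 kcal/mol. I switch the low modes to Grimme's treatment and land on a barrier in free energy (low modes after Grimme, 1 atm) above the separated molecules at ωB97M-V/def2-TZVP//B3LYP-D3(BJ)/def2-SVP in the gas phase that comes to 18.9 kcal/mol. The standard state is my final switch. Harmonic again, I see a barrier in free energy (harmonic, 1 M) above the separated molecules at ωB97M-V/def2-TZVP//B3LYP-D3(BJ)/def2-SVP in the gas phase that comes to 16.3 kcal/mol. With the Grimme low modes, I settle on a barrier in free energy (low modes after Grimme, 1 M) above the separated molecules at ωB97M-V/def2-TZVP//B3LYP-D3(BJ)/def2-SVP in the gas phase that comes to 17.0 kcal/mol.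

Now the zero of the count. Counting from the complex, I get a barrier in electronic energy above the complex of the two partners at ωB97M-V/def2-TZVP//B3LYP-D3(BJ)/def2-SVP in the gas phase that comes to 12.9 kcal/mol. In free energy with the Grimme low modes, I write down a barrier in free energy (low modes after Grimme, 1 M) above the complex of the two partners at ωB97M-V/def2-TZVP//B3LYP-D3(BJ)/def2-SVP in the gas phase that comes to 14.2 kcal/mol.

Where does the step lead? I note a reaction energy in electronic energy between the minima at the two ends of the path at ωB97M-V/def2-TZVP//B3LYP-D3(BJ)/def2-SVP in the gas phase that comes to -52.0 kcal/mol. I also read a reaction energy in electronic energy between the minima at the two ends of the path at B3LYP-D3(BJ)/def2-SVP in the gas phase that comes to -52.1 kcal/mol. I find a reaction energy in electronic energy between the separate, relaxed molecules of the two sides at ωB97M-V/def2-TZVP//B3LYP-D3(BJ)/def2-SVP in the gas phase that comes to -69.6 kcal/mol. The blind forecast of -48.0 kcal/mol for the reaction energy in electronic energy between the separate, relaxed molecules of the two sides at ωB97M-V/def2-TZVP//B3LYP-D3(BJ)/def2-SVP in the gas phase lies 21.6 kcal/mol over the calculated value.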